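Which bonds change in the step `C[C:9](C)=[C:4](O)N[C:8](=O)[NH2:5]>>C[C:9](C)([C:4]1(O)N[C:8]1=O)[NH2:5]`, and where does its barrier stand among the steps of its class? C9 carries two methyl groups and is double-bonded to C4, which bears a hydroxyl group and a nitrogen with one hydrogen; that nitrogen links C4 to the carbonyl carbon C8, and C8 also bears the amino nitrogen N5. In this step, as in every member of its class, a carbon-carbon bond forms, a carbon-nitrogen bond forms, a carbon-nitrogen bond breaks and a carbon-carbon double bond becomes a single bond; the members are steps that start from one molecule, all from two public data sets and recomputed here. Of a structure only the changing bonds, and which of them have an atom in common, decide on membership; 10 non-hydrogen atoms is the largest member's size. The reactant is one open-chain molecule, an enol joined through the nitrogen with one hydrogen to a urea carbonyl. N5 changes partner from C8 to C9: C8-N5 breaks and C9-N5 forms. C4-C8 forms as well, and C4-C9 drops to a single bond. At the saddle point the reacting atoms C4, C8, N5 and C9 form a ring of four atoms. New in the product is a three-membered lactam ring of C4, C8 and the nitrogen with one hydrogen, with the carbonyl group at C8 and the hydroxyl group at C4, and a saturated carbon C9, which now bears two methyl groups, the amino group N5 and C4. Gas phase, electronic energies, barriers from the minimum at the reactant end of the path; the geometries come from B3LYP-D3(BJ)/def2-SVP. This step's barrier reads 96.3 kcal/mol at M06-2X/def2-TZVP and 95.1 kcal/mol at ωB97M-V/def2-TZVP, a move by -1.2 kcal/mol. For that change the class's median is -1.1 kcal/mol over 182 steps computed alike; eight of ten lie between -2.2 kcal/mol and -0.2 kcal/mol; this step lies inside that span. For a next step of this class computed alike, add the class's median to its barrier at M06-2X/def2-TZVP and allow 1.1 kcal/mol either way for the barrier at ωB97M-V/def2-TZVP: the sum lay that near in eight of ten or more of the steps counted. If nothing is added, this step's barrier at M06-2X/def2-TZVP is 1.2 kcal/mol off the one at ωB97M-V/def2-TZVP; adding the median gives 95.2 kcal/mol and leaves 0.1 kcal/mol: within the allowance. This step is one of the 182 steps counted.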